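`C/[N:1]=[N+:2](\C)[N-:6]C1CC1.FC[C:9]#[CH:8]`

Two bonds have to be made, N1-C9 and N6-C8, and none has to be broken outright. Check that claim against the drawing: `C/[N:1]=[N+:2](\C)[N-:6]C1CC1.FC[C:9]#[CH:8]>>C[N:1]1[N:2](C)[N:6](C2CC2)[CH:8]=[C:9]1CF`. As drawn, from left to right, this step is a 1,3-dipolar cycloaddition of an azimine to an alkyne.

Take the atoms one at a time and trust nothing that cannot be traced. In `C/[N:1]=[N+:2](\C)[N-:6]C1CC1` a chain of three nitrogens runs N1, N2, N6. N1 carries a methyl group and is joined to N2 by a double bond. N2 carries another methyl group and the formal positive charge. N6 carries the formal negative charge and the cyclopropyl group. In `[CH:8]#[C:9]CF` a triple bond joins C8, which bears a hydrogen, to C9, which bears the fluoromethyl group. The two ends of the nitrogen chain must therefore meet the two ends of the triple bond: N1 meets C9, and N6 meets C8.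

Now trace the same labels in `C[N:1]1[C:9](CF)=[CH:8][N:6](C2CC2)[N:2]1C`. N1 keeps its methyl group and now holds C9. N6 keeps the cyclopropyl group and now holds C8. C9 keeps the fluoromethyl group, and C8 keeps its hydrogen. The product as drawn holds a five-membered ring, with three nitrogens in a row and two carbons side by side. N1-N2 drops to a single bond, and C9-C8 drops to a double bond.

A number means nothing until its terms are fixed. Unless something else is named, an energy here is an electronic energy at B3LYP-D3(BJ)/def2-SVP in the gas phase, and a barrier is counted from the complex of the two partners. Charges are IAO charges and bond orders are Wiberg bond orders in the IAO basis.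

How far apart do N1 and C9 stand, and N6 and C8? 2% into the stretch of the path in which the bonds change, the electronic energy at B3LYP-D3(BJ)/def2-SVP in the gas phase stands at 7.1 kcal/mol above the complex of the two partners; N1-C9 is 2.60 Å long (bond order 0.06), N6-C8 is 2.55 Å long (0.07).

Where on this stretch does the transition state lie? The transition state comes at 42% of the stretch of the path in which the bonds change. Does that count as early or late? Judged by how far the bond changes have come, the transition state is early. Along the path the bonds change in one stage.

How high is the saddle point, then? The calculation gives a 16.7 kcal/mol barrier in electronic energy above the complex of the two partners at B3LYP-D3(BJ)/def2-SVP in the gas phase. Beside it stands a 19.4 kcal/mol barrier in electronic energy above the complex of the two partners at ωB97M-V/def2-TZVP//B3LYP-D3(BJ)/def2-SVP in the gas phase.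

What has become of N1-C9 and N6-C8 beyond the saddle point, and what of the energy? 99% into the stretch of the path in which the bonds change, the electronic energy at B3LYP-D3(BJ)/def2-SVP in the gas phase stands at 28.6 kcal/mol below the complex of the two partners; N1-C9 is 1.53 Å long (bond order 1.00), N6-C8 is 1.49 Å long (0.98). At 99% of that stretch the path is not yet at its end: the energy there lies 14.8 kcal/mol above the minimum at the product end of the path. Next comes a reaction energy in electronic energy between the minima at the two ends of the path at B3LYP-D3(BJ)/def2-SVP in the gas phase that comes to -43.4 kcal/mol.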